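How far off was a forecast made from the drawing alone for this step, item by item?

The forecaster could see the drawn reaction, the bonds that change, the level and the medium, and it could see no number of the calculation. Let us put that drawing in front of us: `CCC[C:8](CCC)=[O+:6][O-:3].[OH2:2]>>CCC[C:8](CCC)([O:6][OH:3])[OH:2]`. As drawn, from left to right, this step is a gas-phase addition of the O-H bond of a single water or alcohol molecule across a carbonyl oxide. Partner A is `CCC[C:8](CCC)=[O+:6][O-:3]`, which bears O3, O6 and C8, and partner B is `[OH2:2]`, which bears H2 and O2.

Read the drawing slowly. C8 carries two propyl groups and a double bond to O6. O6 bears a formal positive charge, and O3, bonded to O6, bears a formal negative charge. Two bonds form, C8-O2 and O3-H2, and O2-H2 breaks. C8-O6 drops to a single bond. In the product C8 holds the two propyl groups, O2 and O6, and the former H2 sits on O3.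

The forecaster pictured one motion in which O2 would attack C8 while H2 would pass to O3. The forecaster judged water to be a weak nucleophile. It reasoned that the two propyl groups would make C8 less electrophilic. It concluded that both points would add to the barrier. The forecaster pictured H2 between O2 and O3 at the transition state, still closer to O2. It reasoned that O3 would pull on H2 only once C8-O2 had begun to form. It expected O2-H2 to be stretched and O3-H2 to be somewhat longer. The forecaster judged the proton to be near the midpoint, and it concluded that the transition state would be central.

Now to the calculation. Unless something else is named, an energy here is an electronic energy with zero-point energy at PBE0-D3(BJ)/def2-TZVP on geometries from B3LYP-D3(BJ)/def2-SVP in the gas phase, and a barrier is counted from the complex of the two partners. Start with the climb itself. The barrier in electronic energy with zero-point energy above the complex of the two partners in the gas phase, always with the saddle point and the minima on both sides as optimised at B3LYP-D3(BJ)/def2-SVP, comes to 8.8 kcal/mol at B3LYP-D3(BJ)/def2-SVP, 8.9 kcal/mol at B3LYP-D3(BJ)/6-31G(d), 11.8 kcal/mol at B3LYP-D3(BJ)/def2-TZVP, 10.0 kcal/mol at ωB97M-V/def2-TZVP and 10.5 kcal/mol at PBE0-D3(BJ)/def2-TZVP. The blind forecast of 17.0 kcal/mol for the barrier in electronic energy with zero-point energy above the complex of the two partners at PBE0-D3(BJ)/def2-TZVP//B3LYP-D3(BJ)/def2-SVP in the gas phase was 6.5 kcal/mol too high.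

What does the saddle-point shape cost each partner? The electronic distortion energy of partner B at B3LYP-D3(BJ)/def2-SVP in the gas phase, 8.4 kcal/mol, is smaller than that of partner A, 18.5 kcal/mol. Set beside those two costs is an electronic interaction energy of -33.2 kcal/mol between the two distorted partners at the transition state at B3LYP-D3(BJ)/def2-SVP in the gas phase. Beyond the saddle point the path runs on to the product, with a reaction energy in electronic energy with zero-point energy between the minima at the two ends of the path at PBE0-D3(BJ)/def2-TZVP//B3LYP-D3(BJ)/def2-SVP in the gas phase that comes to -25.1 kcal/mol. For the frontier orbitals of the two partners, the gap from the HOMO of partner A to the LUMO of partner B at B3LYP-D3(BJ)/def2-SVP, 7.1 eV, is larger than the gap from the HOMO of partner B to the LUMO of partner A at B3LYP-D3(BJ)/def2-SVP, 6.4 eV.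

Now look at the atoms around the proton. The optimised saddle point has O3-H2 at 1.41 Å at the transition state, and the path ends with O3-H2 at 0.98 Å at the product end of the path. The blind forecast of 1.28 Å for O3-H2 at the transition state was 0.13 Å too short. The bond that H2 leaves comes next. The path starts with O2-H2 at 0.99 Å at the reactant end of the path and then shows O2-H2 at 1.10 Å at the transition state. The forecast of 1.18 Å for O2-H2 was 0.08 Å too long, which counts as a hit. Between the carbon and the water oxygen, the saddle point has C8-O2 at 2.03 Å, and the path ends with C8-O2 at 1.42 Å at the product end of the path.

How does the transition state look as a whole? One more convention is needed for that: bond orders are Wiberg bond orders in the IAO basis and charges are IAO charges, at B3LYP-D3(BJ)/def2-SVP. The saddle point carries a bond order of 0.33 for C8-O2 at the transition state, a bond order of 0.32 for O3-H2 and a bond order of 0.58 for O2-H2. The drawn double bond stands at a bond order of 1.34 for C8-O6. As for charge, partner A has taken up 0.03 e of charge at the transition state, and partner B has given up 0.03 e of charge at the transition state. The path has a single stage. C8-O2 has covered 34% of the way to its product bond order at the transition state. Around the proton, O3-H2 has covered 28% of the way to its product bond order, and O2-H2 has covered 26% of the way to its product bond order. The three forming and breaking bonds have made 29% of their change in bond order on average. The blind forecast that the transition state would be central does not hold: this is an early transition state.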